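The bonds that have to break in `C[Si](C)(C)O[C:9]1=[CH:3][CH2:2][C:5](=O)[O:6][C@@H:4]1C>>C[Si](C)(C)O/[C:9](=[CH:4]\C)[CH:3]=[CH2:2].O=[C:5]=[O:6]` are C2-C5 and C4-O6. The step drawn here, read from left to right, is a retro-hetero-Diels-Alder loss of carbon dioxide from a 3,6-dihydro-2-pyranone to a diene. The reactant is a six-membered cyclic ester whose ring runs through C5, O6, C4, C9, C3 and C2. C5 is the carbonyl carbon: it bears one doubly bonded oxygen outside the ring and is joined to the ring oxygen O6 and to C2, a methylene carbon with two hydrogens. C4 is a stereocentre that bears one hydrogen and a methyl group and links O6 to C9. C9 bears a trimethylsilyloxy group and is doubly bonded to C3, which bears one hydrogen. The only carbon-carbon double bond of the ring is therefore C3-C9, and it lies opposite the ester unit. The two bonds that break are the two ring bonds that tie this unit to the carbon chain: C2-C5 on the side of the carbonyl carbon and C4-O6 on the side of the ring oxygen. No bond forms between atoms that are apart in the reactant. The ring opens into two molecules. One is carbon dioxide, made of C5 and its two oxygens, in which O6-C5 rises to a double bond. The other is an open-chain diene, in which C2-C3 and C9-C4 each rise to a double bond and C3-C9 drops to a single bond. C2 is now a methylene end, and C4 is no longer a stereocentre: as drawn, its methyl group stands cis to the trimethylsilyloxy group on C9. Geometries from B3LYP-D3(BJ)/def2-SVP; on them electronic energies in the gas phase, barriers from the reactant at its lowest located minimum. This step's barrier reads 39.5 kcal/mol at B3LYP/def2-SVP and 36.7 kcal/mol at B3LYP-D3(BJ)/def2-SVP, a move by -2.8 kcal/mol. The class's own record, 476 steps computed alike: a median move of -1.0 kcal/mol, eight of ten from -1.7 kcal/mol to -0.1 kcal/mol: this step lies under the lower end of that span. A next step of this class computed alike: its barrier at B3LYP/def2-SVP plus the class's median, give or take 0.9 kcal/mol, is what to expect at B3LYP-D3(BJ)/def2-SVP: it held in eight of ten or more of these steps. On this step itself 39.5 kcal/mol with the median added gives 38.5 kcal/mol, 1.8 kcal/mol from the 36.7 kcal/mol at B3LYP-D3(BJ)/def2-SVP: outside that allowance.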